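Look at the left-hand side of the step as drawn: `CC[N+:8](=[CH2:4])[O-:2]` and `COC(=O)C[C:3]#[CH:1]`. What sits on the reacting atoms? N8 carries the formal positive charge, an ethyl group, O2 with its formal negative charge, and the methylene end C4. In the second molecule C1 is the terminal alkyne carbon, still bearing its hydrogen, and C3 bears a methylene group that leads on to the methyl ester group. The right-hand side is `CC[N:8]1[CH2:4][C:3](CC(=O)OC)=[CH:1][O:2]1`.

The step drawn here, read from left to right, is a 1,3-dipolar cycloaddition of a nitrone to an alkyne. Compare the two sides and you can name the changes. Two bonds form, C4-C3 and O2-C1, and the product holds a ring of five atoms. C4-N8 drops to a single bond, and C3-C1 drops to a double bond.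

Now for your questions. How high is the barrier of this step? Which kind of energy do you quote, and from which zero do you count? For a start, barriers are counted from the separated molecules; unless something else is named they are given in electronic energy, in the gas phase, at ωB97M-V/def2-TZVP//B3LYP-D3(BJ)/def2-SVP. On that footing the calculation gives a barrier of 11.4 kcal/mol at ωB97M-V/def2-TZVP//B3LYP-D3(BJ)/def2-SVP in the gas phase, in electronic energy, above the separated molecules.

What comes next as you move away from the bare electronic energy? Next on the ladder stands a barrier of 12.7 kcal/mol at ωB97M-V/def2-TZVP//B3LYP-D3(BJ)/def2-SVP in the gas phase, in electronic energy with zero-point energy, above the separated molecules. The enthalpy rung carries a barrier of 12.2 kcal/mol at ωB97M-V/def2-TZVP//B3LYP-D3(BJ)/def2-SVP in the gas phase, in enthalpy, above the separated molecules.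

And the free energy? With harmonic vibrations you get a barrier of 25.5 kcal/mol at ωB97M-V/def2-TZVP//B3LYP-D3(BJ)/def2-SVP in the gas phase, in free energy (harmonic, 1 atm), above the separated molecules. Now treat the low modes separately, and you have a barrier of 26.2 kcal/mol at ωB97M-V/def2-TZVP//B3LYP-D3(BJ)/def2-SVP in the gas phase, in free energy (low modes after Grimme, 1 atm), above the separated molecules.

One more choice remains. The standard state of a free energy is the reference condition at which each species is taken, and for dissolved molecules that condition is a fixed concentration, where a gas calculation often uses a fixed pressure. Change to the concentration standard state and the harmonic treatment stands at a barrier of 23.7 kcal/mol at ωB97M-V/def2-TZVP//B3LYP-D3(BJ)/def2-SVP in the gas phase, in free energy (harmonic, 1 M), above the separated molecules. The same change with the low modes treated separately leaves you with a barrier of 24.3 kcal/mol at ωB97M-V/def2-TZVP//B3LYP-D3(BJ)/def2-SVP in the gas phase, in free energy (low modes after Grimme, 1 M), above the separated molecules.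

From where do you count, though? Two partners can also form a complex at the reactant end of the path, and that minimum is a second zero. Start from that complex and you read a barrier of 19.0 kcal/mol at ωB97M-V/def2-TZVP//B3LYP-D3(BJ)/def2-SVP in the gas phase, in electronic energy, above the complex of the two partners. In the free energy with low modes treated separately, the same zero gives a barrier of 21.1 kcal/mol at ωB97M-V/def2-TZVP//B3LYP-D3(BJ)/def2-SVP in the gas phase, in free energy (low modes after Grimme, 1 M), above the complex of the two partners.

How far apart do the two zeros lie at the level of the geometries? Counted from the complex of the two partners the barrier in electronic energy at B3LYP-D3(BJ)/def2-SVP in the gas phase is 9.7 kcal/mol higher than counted from the separated molecules. One caution: in a basis of this size each partner borrows the other's basis functions once the two are close, which lowers the complex and the transition state by a few kcal/mol against the separated molecules (basis-set superposition).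

Where does the step lead? The step shows a reaction energy of -42.3 kcal/mol at B3LYP-D3(BJ)/def2-SVP in the gas phase, in electronic energy, between the minima at the two ends of the path. It also shows a reaction energy of -44.4 kcal/mol at ωB97M-V/def2-TZVP//B3LYP-D3(BJ)/def2-SVP in the gas phase, in electronic energy, between the minima at the two ends of the path.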